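Student: What does the step `C[C:8](O)=[O:6].C[CH:5](C)[CH3:4]>>C[C:5](C)=[CH2:4].C[CH:8](O)[OH:6]` cost, and what does the top of its path look like?

Tutor: On seeing the structures, the forecaster judged that this step would be strongly uphill. It reasoned that the alkane and the acid would trade their carbon-hydrogen bonds and the carbon-oxygen pi bond for a carbon-carbon pi bond, a new carbon-hydrogen bond and a new oxygen-hydrogen bond. The forecaster argued that taking hydrogen off an alkane would be costly on its own, and it argued that turning the carbonyl of the acid into a diol would be uphill as well. The forecaster reasoned that the barrier should be that cost plus whatever the reverse transfer would need, and it guessed a figure for that sum. The forecaster concluded that the transition state would lie late and close to the products. The forecaster expected the breaking C4-H4 bond to be considerably stretched, and it expected the forming H5-C8 bond to be fairly short already.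

Now let us go through the structures slowly. Partner A is `C[CH:5](C)[CH3:4]`, which bears H5, H4, C4 and C5, and partner B is `C[C:8](=[O:6])O`, which bears O6 and C8. C5 is the central carbon of the alkane, and it bears H5. C4 is one of its three methyl carbons, and it bears H4. C8 is the carbonyl carbon of the acid, with a methyl group and a hydroxyl group on it, and O6 is its carbonyl oxygen. So H5 passes from C5 to C8, and H4 passes from C4 to O6. H5-C8 and H4-O6 form, while C5-H5 and C4-H4 break. In the same step, C5-C4 rises to a double bond and C8-O6 drops to a single bond. The reacting atoms C5, H5, C8, O6, H4 and C4 make up a ring of six atoms at the transition state. The path has a single stage.

That exchange of bonds has a price, and the next thing to settle is its size. One convention comes in here: what follows is electronic energy at ωB97M-V/def2-TZVP on geometries from B3LYP-D3(BJ)/def2-SVP in the gas phase wherever nothing else is named, with each barrier counted from the complex of the two partners. The exchange of bonds carries a reaction energy in electronic energy between the minima at the two ends of the path at ωB97M-V/def2-TZVP//B3LYP-D3(BJ)/def2-SVP in the gas phase that comes to 25.2 kcal/mol.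

The climb can be split into the work of bending each partner and the interaction of the bent partners. The 65.2 kcal/mol of electronic energy to distort partner A, the 27.7 kcal/mol of electronic energy to distort partner B and the electronic interaction energy of -37.5 kcal/mol between them add up to the barrier of 55.4 kcal/mol in electronic energy above the separated molecules at B3LYP-D3(BJ)/def2-SVP in the gas phase. The figure for the height itself is a barrier in electronic energy above the complex of the two partners at ωB97M-V/def2-TZVP//B3LYP-D3(BJ)/def2-SVP in the gas phase that comes to 65.3 kcal/mol. The blind forecast of 72.0 kcal/mol for the barrier in electronic energy above the complex of the two partners at ωB97M-V/def2-TZVP//B3LYP-D3(BJ)/def2-SVP in the gas phase was 6.7 kcal/mol too high.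

Now for the two bonds whose lengths were in question. Take the new bond to the carbonyl carbon. The optimised structure has H5-C8 at 1.24 Å at the transition state, against H5-C8 at 1.11 Å at the product end of the path. The blind forecast of 1.40 Å for H5-C8 at the transition state was 0.16 Å too long. Across the ring, the path has C4-H4 at 1.10 Å at the reactant end of the path and C4-H4 at 1.35 Å at the transition state. The forecast of 1.45 Å for C4-H4 was 0.10 Å too long, which counts as a hit.

Lengths alone leave one question open, and a scale is needed for it: the bond orders are of Wiberg's kind, in the IAO basis and the charges are IAO charges, at B3LYP-D3(BJ)/def2-SVP. On this scale, H5-C8 has made 65% of its change in bond order at the transition state, and C5-H5 has made 65% of its change in bond order. On the other side of the ring, H4-O6 has made 53% of its change in bond order, and C4-H4 has made 54% of its change in bond order. The two bonds between the heavy atoms carry a bond order of 1.34 for C5-C4 and a bond order of 1.24 for C8-O6. The four forming and breaking bonds have made 59% of their change in bond order on average, and the step as a whole shows a synchronicity of 0.93 at the transition state. Turning to the position along the path, the blind forecast that the transition state would be late does not hold: this is a central transition state.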